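`C[C:6]#[N+:7][CH2-:5].Clc1cccc([C:3]#[N:8])c1`

How high is the barrier to making C6-C3 and C5-N8 in `C[C:6]#[N+:7][CH2-:5].Clc1cccc([C:3]#[N:8])c1>>C[C:6]1=[N:7][CH2:5][N:8]=[C:3]1c1cccc(Cl)c1`, and what margin belongs on a further step of the same class?

As drawn, from left to right, this step is a 1,3-dipolar cycloaddition of a nitrile ylide to a cyano group.

Take the molecules as drawn. The ylide has a methyl group on C6, a formal plus charge on N7 and a formal minus charge on its methylene end, C5, which is bonded to N7. The partner is a benzene ring that carries a chlorine atom and, meta to it, a cyano group made of C3 and N8.

C6-C3 forms between the ylide carbon that bears the methyl group and the cyano carbon that bears the benzene ring. C5-N8 forms between the methylene end of the ylide and the cyano nitrogen. Nothing is drawn as breaking outright. The other drawn changes lie in the multiple bonds: C3-N8 is a triple bond in the nitrile and a double bond in the product, and the carbon-nitrogen triple bond of the ylide, between C6 and N7, is a double bond in the product.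

The product is a neutral five-membered ring of C6, N7, C5, N8 and C3, in which C6 bears the methyl group, C3 the chlorophenyl ring and C5 two hydrogens.

Measured from the separated molecules, the two barriers share one level, B3LYP-D3(BJ)/def2-SVP, which also gave geometries and harmonic frequencies; each gas counts as ideal, 1 atm, 298.15 K; in this class two molecules meet at the saddle point. The Gibbs free energy of activation is the electronic barrier plus the changes in zero-point energy and thermal enthalpy, plus the entropy term, which is minus the temperature times the change in entropy. In electronic energy the barrier is 4.1 kcal/mol, in free energy 17.1 kcal/mol: this step's correction comes to +13.0 kcal/mol. At the saddle point the two partners travel and tumble as one body; the free motion that is lost shows in the entropy term, +12.3 kcal/mol by itself. 34 steps counted for the class: a median correction of +13.3 kcal/mol, four in five between +12.7 kcal/mol and +14.2 kcal/mol; this step's correction lies inside that range. An estimate for a further step of the class: its electronic barrier and 13.3 kcal/mol on top, give or take 0.9 kcal/mol; at least four counted steps in five bear that out. Applied here the rule yields 17.4 kcal/mol, the calculation 17.1 kcal/mol; that leaves 0.3 kcal/mol, which is inside the margin.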